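The bonds to be made and broken stand in `[CH:1]#[CH:9].COCO[BH:5]OCOC>>COCO[B:5](OCOC)[CH:1]=[CH2:9]`: C1-B5 and C9-H5 form, and B5-H5 breaks. As drawn, from left to right, this step is a hydroboration of an alkyne by a free monomeric borane, boron and hydrogen adding to one side over four centres. The alkyne is ethyne, `[CH:1]#[CH:9]`: C1 and C9 are joined by a triple bond, and each carries one hydrogen atom. The borane is `COCO[BH:5]OCOC`. Its boron atom B5 is neutral and three-coordinate, bearing the hydrogen H5 and two oxygen atoms. Each of those oxygen atoms belongs to a methoxymethoxy group, an open chain in which a methylene carbon links the boron-bound oxygen to a second oxygen that ends in a methyl group. The two groups on B5 are identical, and neither molecule contains a ring. C1 and C9 carry the same substituent, so the two labels are interchangeable in the reactant. The product, `COCO[B:5](OCOC)[CH:1]=[CH2:9]`, is new in its C1-B5 and C9-H5 bonds: C1 now bears boron and one hydrogen, C9 bears two hydrogens, and C1-C9 is a double bond. Counted from the separated molecules: electronic energies, gas phase, geometries from B3LYP-D3(BJ)/def2-SVP throughout. 26.9 kcal/mol at B3LYP-D3(BJ)/def2-SVP, 29.3 kcal/mol at ωB97M-V/def2-TZVP: this step's barrier moves by +2.4 kcal/mol between the two. The median move among 126 steps of its class computed alike is +2.0 kcal/mol; eight of ten of those steps lie between +1.1 kcal/mol and +3.4 kcal/mol: this step lies inside that span. For a next step of this class computed alike, add the class's median to its barrier at B3LYP-D3(BJ)/def2-SVP and allow 1.4 kcal/mol either way for the barrier at ωB97M-V/def2-TZVP: for eight of ten or more of the counted steps the allowance was enough. This step's own barriers, 26.9 kcal/mol at B3LYP-D3(BJ)/def2-SVP and 29.3 kcal/mol at ωB97M-V/def2-TZVP, differ by 2.4 kcal/mol; the sum comes to 28.9 kcal/mol with the median, 0.4 kcal/mol away: within the allowance. This step is one of the 126 steps counted.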